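Notes for later, two acyl shifts to keep apart: `C[C:7](=[O:4])/[CH:8]=[CH:9]\[O:1][C:2](=O)c1ccoc1>>C/[C:7]([O:4][C:2](=O)c1ccoc1)=[CH:8]/[CH:9]=[O:1]` and `CC(=O)c1ccc([C:2](=O)[O:1]/[CH:9]=[CH:8]\[C:7](C)=[O:4])cc1>>CC(=O)c1ccc([C:2](=O)[O:4]/[C:7](C)=[CH:8]\[CH:9]=[O:1])cc1`. Taken from left to right as drawn, each of the two reactions is a 1,5-shift of an acyl group between the two oxygens of an enol ester of a 1,3-dicarbonyl compound.

One change separates the 3-furyl member from the 4-acetylphenyl member: the group on C2. In the 3-furyl member that group is a furan ring, a five-membered ring with one oxygen. In the 4-acetylphenyl member it is a benzene ring with an acetyl group para to the ring carbon bonded to C2.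

Everything else in the drawing can be read once for both members. On the left-hand side stands an enol ester: C2 is the ester carbonyl carbon, bonded to O1, and O1 sits on C9. C9 is double-bonded to C8, and C8 is bonded to C7, the ketone carbon with its carbonyl oxygen O4. On the right-hand side stands the isomeric enol ester, with C2 on O4, and C9 is now an aldehyde carbon.

Between the two sides, O4-C2 forms and O1-C2 breaks. C7-C8 rises to a double bond, and so does C9-O1. O4-C7 drops to a single bond, and so does C8-C9.

The changed group sits on C2 on each side, directly on an atom whose bonds change: bonded to C2 next to O1 on the left-hand side, and next to O4 on the right-hand side. C7, C8 and C9 lie further off.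

Lower means further towards the negative; at 1.0 kcal/mol or less apart, two reaction energies are too close to call; reactants and products keep their gas-phase structures, and the solvent model is applied to these in a single-point calculation; the four reaction energies are electronic energies, computed at B3LYP-D3(BJ)/def2-SVP; a reaction energy is, for both members, the difference between the reactant and the product, each at its lowest located minimum, left-hand side subtracted from right-hand side. The 3-furyl member's reaction energy in the gas phase amounts to 3.5 kcal/mol, the 4-acetylphenyl member's to 3.5 kcal/mol, one and the same value to the tenth: no lower member is named. The reaction energies in a conductor-like polarizable continuum model of acetonitrile are 2.7 kcal/mol (the 3-furyl member) and 4.2 kcal/mol (the 4-acetylphenyl member): a difference of 1.5 kcal/mol, and the 3-furyl member lies lower. The 4-acetylphenyl member's reaction energy less the 3-furyl member's equals the energy of an exchange on paper, in which the 4-acetylphenyl member's reaction runs forwards and the 3-furyl member's backwards. The shifts from the gas phase to the conductor-like model of acetonitrile are -0.8 kcal/mol (the 3-furyl member) and +0.7 kcal/mol (the 4-acetylphenyl member); with its sign, the difference is 0.0 kcal/mol before and +1.5 kcal/mol after the change, 1.5 kcal/mol apart. Within the class (292 counted pairs from 222 reactions), this change of medium shifts a reaction energy by 0.2 kcal/mol and the difference within a pair by 0.3 kcal/mol, median sizes; in eight pairs out of ten the difference changes by at most 0.9 kcal/mol; 76 pairs can be ranked in the gas phase, and in the conductor-like model of acetonitrile the ranking is unchanged in 55, reversed in none and lost, as too close, in 21; this pair is one of the pairs counted for the class. For one more pair from the class, the difference in the gas phase serves as the estimate in the conductor-like model of acetonitrile, to within 0.9 kcal/mol eight times out of ten; the lower member stays the lower in 55 of 76 pairs that can be ranked; single reaction energies are shifted no more than differences in this class: 0.2 kcal/mol against 0.3 kcal/mol in the median; the accuracy of the continuum model is not what these counts test. This pair: a change of 1.5 kcal/mol in the difference, outside the 0.9 kcal/mol that covers eight pairs in ten; no ranking can be given in the gas phase; in the conductor-like model of acetonitrile the 3-furyl member is the lower.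

How often such an estimate holds was counted on some computed cases of the class; for further cases it may hold less often.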